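Student: How high is the barrier when this nitrile oxide adds to the allyl group, and how long are the new bonds at the saddle point?

Tutor: Let us begin with the drawn structures, and read them patiently: `C1C[C@@]2(C(C)([C@H]1C/C2=N\N=C1\N(C[CH:1]=[CH2:8])C(CS1)=O)C)C.[C:2](#[N+:3][O-:9])c1ccc(cc1)F>>Fc1ccc([C:2]2[CH2:8][C@H:1]([O:9][N:3]=2)CN2/C(=N/N=C3/[C@@]4(CC[C@@H](C4(C)C)C3)C)SCC2=O)cc1`

As drawn, the step is a cycloaddition of a nitrile oxide to a terminal alkene.

On the left, C1 and C8 are the two carbons of the double bond in the allyl group, and C8 is the terminal methylene. C1 carries the methylene attached to the ring nitrogen. In the other molecule, C2 bears the fluorophenyl ring and is joined to N3, which is joined to O9. On the right, C8-C2 and C1-O9 are new bonds, C8-C1 falls to a single bond, and C2-N3 falls from a triple to a double bond. The product carries a new five-membered ring.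

Before any numbers, consider a blind forecast of your question. The forecaster saw the structures, the bonds that change, the method and the questions, and no number. The forecaster judged that the alkene would behave much like a simple monosubstituted one. It thought nitrile oxides reactive and expected the bending of the linear unit to cost moderate energy. The forecaster reasoned that the strong new sigma bonds would make the step very exothermic, so that the transition state should be early. It expected some attraction in the gas phase between the large remote part of the substrate and the incoming nitrile oxide to reduce the barrier slightly. The forecaster argued that both new bonds should be long at such a transition state. It expected the carbon-carbon bond to be the shorter one, with the best overlap of the dipole carbon and the terminal carbon as its reason. It expected the carbon-oxygen bond to be the longer one, with the substituted internal carbon and a looser approach of the oxygen as its reasons.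

Now the energies. The neural network potential OrbMol v2 produced the structures and energies. The potential approximates ωB97M-V/def2-TZVPD. A small network trained on related steps at the potential's target DFT level corrected geometries and energies alike. Values are gas-phase electronic energy, measured from the separated molecules. Set the two sides of the equation against each other and the calculation shows an energy change of -52.8 kcal/mol between the separate, relaxed molecules of both sides. For the step itself, it arrives at an 11.4 kcal/mol barrier. The blind forecast of 10.0 kcal/mol for the barrier lay 1.4 kcal/mol too low. The barrier rests on a single initial conformer.

Next, the transition state itself. GFN2-xTB gave charges and Wiberg bond orders. Among the bonds of the reactants, the saddle point shows a C8-C1 bond order of 1.69 at the saddle point, a C2-N3 bond order of 2.08 and an N3-O9 bond order of 1.37. The new bonds have a C8-C2 bond order of 0.27 and a C1-O9 bond order of 0.20. As for the two partners, the substrate has given up electron density at the transition state, and the fluorophenyl nitrile oxide has taken up electron density at the transition state.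

Finally, the distances you asked about. The optimised product has C8-C2 of length 1.51 Å at the path's end and a C1-O9 distance of 1.44 Å at the product end of the path. Turning to the saddle point, the computation yields C8-C2 measuring 2.16 Å in the transition structure. The guess of 2.25 Å for C8-C2 turned out 0.09 Å too long. The carbon-oxygen contact in that structure comes to a C1-O9 distance of 2.25 Å at the saddle. The guess of 2.40 Å for C1-O9 turned out 0.15 Å too long.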